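Given `c1c2c(ccc(-c3c[cH:8][c:4](c(=O)[nH]3)[C:5](C(C)C)O)c2)ccc1.[CH:1](S(=O)(=O)c1ccccc1)=[CH2:2]>>c1(ccccc1)S(=O)([CH:1][CH2:2][C@:5]([c:4]1[cH:8]cc(-c2ccc3ccccc3c2)[nH]c1=O)(C(C)C)O)=O`, the forecaster reasoned that the carbon radical at C5 should attack the terminal carbon C2. What happens here is an addition of a carbon radical to an alkene that carries an acceptor group. As drawn, C5 bears a hydroxyl group, an isopropyl group and the ring carbon C4 of a six-membered pyridone ring. C4 is bonded in that ring to C8 and to the carbonyl carbon. C1 bears the phenylsulfonyl group, and C2 is the methylene end of the vinyl group. The one bond drawn as new is C5-C2, and the product carries its unpaired electron on C1.

The forecaster reasoned that the hydroxyl oxygen should push electron density into the radical centre and that the sulfonyl group should leave the alkene electron-poor. It expected this polar match to lower the barrier. Attack at the unsubstituted terminus should be the favoured mode. Opposing factors were expected to weigh heavier. It argued that addition should sacrifice the delocalisation of the radical through C4 into the ring. It reasoned that the new radical beside the sulfonyl group should gain only modest stabilisation. C5 should also pyramidalise and become a quaternary centre beside a branched isopropyl group, and that was expected to cost energy. The forecaster reasoned that part of the attraction between the two partners should be lost at the saddle point. The barrier was therefore expected to exceed that of a simple alkyl radical. The forecaster reasoned that a stabilised radical should give a somewhat later transition state than a very reactive radical, with a long forming bond.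

Barriers count from the complex of the two partners, in gas-phase electronic energy. A neural network potential named OrbMol v2 gave energies and coordinates.

Among the bonds beside the new one stand the vinyl bond C2-C1, the link C5-C4 from the radical centre into the ring, and the ring bond C4-C8. The reactant side has C2-C1 of length 1.32 Å in the path's first minimum, a C5-C4 distance of 1.38 Å in the path's first minimum and a C4-C8 distance of 1.43 Å at the start of the path. The product side has C2-C1 measuring 1.48 Å at the path's product end, a C5-C4 distance of 1.53 Å at the product end of the path and a C4-C8 distance of 1.36 Å at the path's product end.

Next comes the energy of the step as a whole, for which the calculation gives a 12.5 kcal/mol reaction energy, between the path's two minima. The step carries a 25.9 kcal/mol barrier. The blind guess of 11.0 kcal/mol for the barrier lies 14.9 kcal/mol under the calculated value. Just one starting conformer and arrangement of the partners was followed.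

The geometry of the transition state is the remaining question. The computed structure has a C2-C1 separation of 1.37 Å at the saddle point, a C5-C4 distance of 1.47 Å at the saddle and a C4-C8 distance of 1.37 Å at the saddle. For the new bond, the product side has C5-C2 measuring 1.57 Å at the end of the path. The saddle point itself shows a C5-C2 separation of 2.09 Å in the transition state. The guess of 2.23 Å for C5-C2 is 0.14 Å longer than the calculated value. The potential was fitted to ωB97M-V with def2-TZVPD.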